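I begin with the drawing and commit to nothing beyond it. The step as drawn is `C[C@@H:4]1[O:3][C:7](=O)[CH2:1][CH:8]=[C:5]1c1ccc(Cl)cc1>>C/[CH:4]=[C:5](\c1ccc(Cl)cc1)[CH:8]=[CH2:1].O=[C:7]=[O:3]`. The left side holds a six-membered ring. Going round it, I pass C4, O3, C7, C1, C8 and C5. C4 carries a methyl group and sits next to O3. C5 carries the chlorophenyl ring. C7 is the carbonyl carbon, and C1 is a methylene group between C7 and C8. C8 and C5 share the ring's double bond.

The step drawn here, read from left to right, is a retro-hetero-Diels-Alder loss of carbon dioxide from a 3,6-dihydro-2-pyranone to a diene.

Two bonds must break: C1-C7 and C4-O3. On the right, C7 and O3 leave as carbon dioxide, and O3-C7 rises to a double bond. In the diene, C1-C8 rises to a double bond and C5-C4 rises to a double bond. C8-C5 drops to a single bond.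

How high is the saddle point on this path? And which number do I call the barrier, given that one saddle point can be quoted in several kinds of energy? I fix my reference now. The level is ωB97M-V/def2-TZVP//B3LYP-D3(BJ)/def2-SVP in the gas phase and the energies are given in electronic energy, unless something else is named; a barrier is counted from the reactant at its lowest located minimum.

I start with the bare electronic energy. For this step the calculation finds a barrier in electronic energy above the reactant at its lowest located minimum at ωB97M-V/def2-TZVP//B3LYP-D3(BJ)/def2-SVP in the gas phase that comes to 42.6 kcal/mol.

Zero-point energy is the vibrational energy that a molecule keeps even in its lowest quantum state. With that term included, I write down a barrier in electronic energy with zero-point energy above the reactant at its lowest located minimum at ωB97M-V/def2-TZVP//B3LYP-D3(BJ)/def2-SVP in the gas phase that comes to 40.0 kcal/mol. I also note the shift at the geometry level: going from electronic energy to electronic energy with zero-point energy at B3LYP-D3(BJ)/def2-SVP in the gas phase lowers the barrier, counted from the reactant at its lowest located minimum, by 2.6 kcal/mol.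

Enthalpy is my next stop. Here I record a barrier in enthalpy above the reactant at its lowest located minimum at ωB97M-V/def2-TZVP//B3LYP-D3(BJ)/def2-SVP in the gas phase that comes to 40.2 kcal/mol. Going from electronic energy to enthalpy at B3LYP-D3(BJ)/def2-SVP in the gas phase lowers the barrier, counted from the reactant at its lowest located minimum, by 2.4 kcal/mol.

Free energy comes next, and I note a barrier in free energy (harmonic, 1 atm) above the reactant at its lowest located minimum at ωB97M-V/def2-TZVP//B3LYP-D3(BJ)/def2-SVP in the gas phase that comes to 40.0 kcal/mol. Going from electronic energy to free energy (harmonic, 1 atm) at B3LYP-D3(BJ)/def2-SVP in the gas phase lowers the barrier, counted from the reactant at its lowest located minimum, by 2.6 kcal/mol.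

Now I change the treatment of the low modes. That gives me a barrier in free energy (low modes after Grimme, 1 atm) above the reactant at its lowest located minimum at ωB97M-V/def2-TZVP//B3LYP-D3(BJ)/def2-SVP in the gas phase that comes to 39.8 kcal/mol. Going from electronic energy to free energy (low modes after Grimme, 1 atm) at B3LYP-D3(BJ)/def2-SVP in the gas phase lowers the barrier, counted from the reactant at its lowest located minimum, by 2.8 kcal/mol.

The standard state is the last thing to change. With harmonic modes I have a barrier in free energy (harmonic, 1 M) above the reactant at its lowest located minimum at ωB97M-V/def2-TZVP//B3LYP-D3(BJ)/def2-SVP in the gas phase that comes to 40.0 kcal/mol. With the Grimme treatment I have a barrier in free energy (low modes after Grimme, 1 M) above the reactant at its lowest located minimum at ωB97M-V/def2-TZVP//B3LYP-D3(BJ)/def2-SVP in the gas phase that comes to 39.8 kcal/mol.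

Where does the step lead? The step has a reaction energy in electronic energy between the minima at the two ends of the path at B3LYP-D3(BJ)/def2-SVP in the gas phase that comes to 1.4 kcal/mol. The step shows a reaction energy in electronic energy between the minima at the two ends of the path at ωB97M-V/def2-TZVP//B3LYP-D3(BJ)/def2-SVP in the gas phase that comes to 2.3 kcal/mol.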